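`CC[S:9]([CH2:1][CH3:4])=[N:3]S(=O)(=O)c1ccc(Br)cc1`

The sulfur atom S9 of the reactant `CC[S:9]([CH2:1][CH3:4])=[N:3]S(=O)(=O)c1ccc(Br)cc1` bears two ethyl groups and a nitrogen, N3, and that nitrogen bears a sulfonyl group joined to a benzene ring with a bromine para to the sulfonyl group. The step as drawn is `CC[S:9]([CH2:1][CH3:4])=[N:3]S(=O)(=O)c1ccc(Br)cc1>>[CH2:4]=[CH2:1].CC[S:9][NH:3]S(=O)(=O)c1ccc(Br)cc1`. The step drawn here, read from left to right, is a syn elimination of a sulfilimine over five centres, the nitrogen taking the beta hydrogen, giving an alkene and a sulfenamide. One ethyl group carries the named atoms: its methylene carbon C1 is bonded to S9, and its methyl carbon C4 carries three hydrogens, one of them H4. C1 bears only hydrogens besides S9 and C4, and C4 bears only hydrogens besides C1. In the reactant N3 carries no hydrogen, and its two neighbours are S9 and the sulfonyl sulfur. Two molecules stand on the product side. The first is ethene, `[CH2:4]=[CH2:1]`, made up of C1 and C4, each with two hydrogens. The second is the sulfenamide `CC[S:9][NH:3]S(=O)(=O)c1ccc(Br)cc1`, in which S9 is bonded to the remaining ethyl group and to N3, and N3 is bonded to S9, the sulfonyl sulfur and the former H4. H4 passes from C4 to N3: H4-C4 breaks and H4-N3 forms. C1-S9 breaks as well, and C1 leaves sulfur. The C4-C1 bond rises to a double bond. The sulfur-nitrogen bond, drawn double in the reactant, is drawn single in the sulfenamide. The two levels differ in how the energy is computed, not in the structures: the geometries are those of B3LYP-D3(BJ)/def2-SVP; by reaction energy is meant the difference between the separate, relaxed molecules of the two sides; all energies are electronic energies in the gas phase. This step's reaction energy reads 2.0 kcal/mol at B3LYP-D3(BJ)/def2-SVP and 7.8 kcal/mol at ωB97M-V/def2-TZVP: the reaction energy shifts by +5.8 kcal/mol. For this class (95 counted steps), the same change of level shifts the reaction energy by +4.6 kcal/mol in the median, by +3.8 kcal/mol to +5.8 kcal/mol in eight of ten; this step, one of those counted, lies at the upper end of that span. With a further step of this class in hand, the class's rule gives that step's reaction energy at ωB97M-V/def2-TZVP as the one at B3LYP-D3(BJ)/def2-SVP plus 4.6 kcal/mol; 1.2 kcal/mol is the margin, as far as that span reaches from the median; it is the shift's spread that the margin measures: how near either level comes to the true value is another matter. This step by the rule: 2.0 kcal/mol plus 4.6 kcal/mol comes to 6.6 kcal/mol, against 7.8 kcal/mol at ωB97M-V/def2-TZVP, a gap of 1.2 kcal/mol, inside the margin; if the 4.6 kcal/mol is left out, the gap comes to 5.8 kcal/mol.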